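What does the drawing itself settle before any energy is quoted? Here is the step: `CS(=O)(=O)[C:5]([CH:1]=[CH2:2])=[CH2:7].C1COC([CH:3]=[O:9])O1>>CS(=O)(=O)[C:5]1=[CH:1][CH2:2][O:9][C@H:3](C2OCCO2)[CH2:7]1`. In the diene, C5 carries the methylsulfonyl group and is bonded to both C1 and the methylene end C7, while C2 is the other methylene end. In the aldehyde, C3 carries O9 and a dioxolane ring. Two bonds form, C7-C3 and C2-O9. C5-C1 rises to a double bond. C7-C5 drops to a single bond, C1-C2 drops to a single bond, and C3-O9 drops to a single bond. As drawn, from left to right, this step is a hetero-Diels-Alder reaction of a diene with a heterodienophile. The saddle point is endo, and its reacting atoms form a ring of six atoms.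

How high is the barrier? A sceptic asks at once which barrier is meant: in which kind of energy, and counted from where? A convention has to come first: unless something else is named, an energy here is an electronic energy at ωB97M-V/def2-TZVP on geometries from B3LYP-D3(BJ)/def2-SVP in the gas phase and a barrier is counted from the separated molecules. Under it, the step has a barrier that comes to 17.4 kcal/mol in electronic energy above the separated molecules at ωB97M-V/def2-TZVP//B3LYP-D3(BJ)/def2-SVP in the gas phase.

What happens once the molecules vibrate? Adding zero-point energy gives a barrier that comes to 19.4 kcal/mol in electronic energy with zero-point energy above the separated molecules at ωB97M-V/def2-TZVP//B3LYP-D3(BJ)/def2-SVP in the gas phase. Enthalpy comes next, with a barrier that comes to 18.4 kcal/mol in enthalpy above the separated molecules at ωB97M-V/def2-TZVP//B3LYP-D3(BJ)/def2-SVP in the gas phase. The free energy of activation is the free-energy difference between the transition state and its reference state, the quantity that enters the rate constant. For that quantity the calculation gives a barrier that comes to 34.1 kcal/mol in free energy (harmonic, 1 atm) above the separated molecules at ωB97M-V/def2-TZVP//B3LYP-D3(BJ)/def2-SVP in the gas phase. Does the handling of the low modes matter? Their treatment after Grimme brings a barrier that comes to 34.3 kcal/mol in free energy (low modes after Grimme, 1 atm) above the separated molecules at ωB97M-V/def2-TZVP//B3LYP-D3(BJ)/def2-SVP in the gas phase. And the standard state? The harmonic treatment then yields a barrier that comes to 32.2 kcal/mol in free energy (harmonic, 1 M) above the separated molecules at ωB97M-V/def2-TZVP//B3LYP-D3(BJ)/def2-SVP in the gas phase, and the other treatment of the low modes yields a barrier that comes to 32.4 kcal/mol in free energy (low modes after Grimme, 1 M) above the separated molecules at ωB97M-V/def2-TZVP//B3LYP-D3(BJ)/def2-SVP in the gas phase.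

Are the separated molecules the right zero? The minimum at the reactant end of the path is a starting point of its own, the complex of the two molecules. Counted from it, the step has a barrier that comes to 23.9 kcal/mol in electronic energy above the complex of the two partners at ωB97M-V/def2-TZVP//B3LYP-D3(BJ)/def2-SVP in the gas phase. The same zero in free energy gives a barrier that comes to 28.9 kcal/mol in free energy (harmonic, 1 atm) above the complex of the two partners at ωB97M-V/def2-TZVP//B3LYP-D3(BJ)/def2-SVP in the gas phase. How far apart do the two zeros lie? Counted from the complex of the two partners the barrier in electronic energy at B3LYP-D3(BJ)/def2-SVP in the gas phase is 10.9 kcal/mol higher than counted from the separated molecules. One caution: in a basis of this size each partner borrows the other's basis functions once the two are close, which lowers the complex and the transition state by a few kcal/mol against the separated molecules (basis-set superposition).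

Where does the step lead? The path shows a reaction energy of -27.6 kcal/mol in electronic energy between the minima at the two ends of the path at B3LYP-D3(BJ)/def2-SVP in the gas phase. The step ends with a reaction energy of -29.9 kcal/mol in electronic energy between the minima at the two ends of the path at ωB97M-V/def2-TZVP//B3LYP-D3(BJ)/def2-SVP in the gas phase.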